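In the reaction `Fc1cccc(-c2cccc[n:9]2)c1.[CH2:8]1[O:4][O:7]1>>Fc1cccc(-c2cccc[n+:9]2[O-:4])c1.[CH2:8]=[O:7]`, the reacting nitrogen N9 is the ring nitrogen of a pyridine: it is bonded to two ring carbons and bears neither hydrogen nor charge. One of those two carbons carries a phenyl ring, with a fluorine meta to the carbon-carbon bond that joins the two rings, and the other carries a hydrogen. The partner is the unsubstituted dioxirane, a three-membered ring made of the methylene carbon C8 and the two oxygens O4 and O7. Each atom of this ring is bonded to the other two, O4 and O7 bear no further group, and C8 carries two hydrogens. As drawn, from left to right, this step is an oxidation of a pyridine at nitrogen to its N-oxide by a dioxirane. At O4, two drawn bonds break and one forms: O4-O7 breaks, O4-C8 breaks, and the new bond N9-O4 forms in the same step. O7-C8 rises to a double bond, and the three-membered ring is gone. The new N9-O4 bond gives N9, within its six-membered ring, a formal positive charge, and O4, now bonded to N9 alone, bears a formal negative charge. O7 and C8, with the two hydrogens on C8, make up formaldehyde. Both barriers count from the separated molecules, at B3LYP-D3(BJ)/def2-SVP, with geometries and harmonic frequencies of that level, as ideal gases at 298.15 K and 1 atm each; in this class two molecules meet at the saddle point. From electronic to Gibbs free energy a barrier adds three changes: zero-point energy, thermal enthalpy, and entropy times minus the temperature. On this step a correction of +11.8 kcal/mol links the electronic barrier, 9.6 kcal/mol, to the barrier in free energy, 21.4 kcal/mol. +11.8 kcal/mol is the entropy term by itself: where two molecules moved and turned freely, one unit does so at the saddle point, and the rest has become vibration. 33 of this class's steps give a median correction of +11.9 kcal/mol; their middle four fifths span +9.9 kcal/mol to +12.5 kcal/mol; the step told here lies inside that range. With 11.9 kcal/mol added, the electronic barrier met the barrier in free energy within 2.0 kcal/mol in at least four of five counted steps; the same serves for a further step of the class. This step's own sum, 21.5 kcal/mol, misses the computed 21.4 kcal/mol by 0.1 kcal/mol: inside the margin.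

How often such an estimate holds was counted on some computed cases of the class; for further cases it may hold less often.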